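`N#CC[N:7]=[N+:5]=[N-:2].C/[CH:3]=[CH:9]/C>>C[C@H:3]1[N:7](CC#N)[N:5]=[N:2][C@@H:9]1C`

`N#CC[N:7]=[N+:5]=[N-:2].C/[CH:3]=[CH:9]/CO>>C[C@@H:3]1[N:7](CC#N)[N:5]=[N:2][C@H:9]1CO`

The pair shown is made of two reactions of a single class: each time, from left to right as drawn, a 1,3-dipolar cycloaddition of an azide to an alkene.

Both reactions start from the same azide, a chain of N7, N5 and N2 with a cyanomethyl group on N7. Both alkenes have a carbon-carbon double bond between C3 and C9, and both carry a methyl group on C3. Read as any scheme is read, each left-hand side holds two molecules, the azide and the alkene, and each right-hand side holds one, a five-membered ring made of N7, N5, N2, C9 and C3. Two new bonds close that ring: N7-C3 forms and N2-C9 forms. Two drawn double bonds are gone: N7-N5 drops to a single bond and C3-C9 drops to a single bond. One group separates the two reactions, and it stands on C9. In the methyl member, C9 carries a methyl group; in the hydroxymethyl member, it carries a hydroxymethyl group, with the oxygen one carbon away from C9. On the left-hand side, that group sits directly on an alkene carbon whose bonds change. On the right-hand side, it sits on the same atom, now a ring carbon bonded to N2.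

Which member has the lower, that is the more negative, reaction energy is said only for differences above 1.0 kcal/mol; what is compared throughout is the electronic reaction energy in the gas phase; the four numbers rest on the structures optimised at B3LYP-D3(BJ)/def2-SVP; both reaction energies are defined alike: the difference between the separate, relaxed molecules of the two sides, with the left-hand side subtracted.

The methyl member has a reaction energy of -25.5 kcal/mol at B3LYP/def2-SVP, the hydroxymethyl member one of -27.5 kcal/mol, so that the hydroxymethyl member lies 2.0 kcal/mol lower.

The reaction energies at B3LYP-D3(BJ)/def2-SVP are -32.5 kcal/mol (the methyl member) and -35.0 kcal/mol (the hydroxymethyl member); the difference comes to 2.5 kcal/mol, and the lower value belongs to the hydroxymethyl member.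

The hydroxymethyl member's reaction energy less the methyl member's equals the energy of an exchange on paper, in which the hydroxymethyl member's reaction runs forwards and the methyl member's backwards.

Putting B3LYP-D3(BJ)/def2-SVP in place of B3LYP/def2-SVP shifts the methyl member's reaction energy by -7.0 kcal/mol and the hydroxymethyl member's by -7.5 kcal/mol; that takes the difference from -2.0 kcal/mol to -2.5 kcal/mol: a change of 0.5 kcal/mol.

In this class, where 837 pairs of 758 reactions are counted, the median sizes are 7.1 kcal/mol for the shift of a reaction energy and 0.6 kcal/mol for the change of a difference; in eight pairs out of ten the change stays at 1.2 kcal/mol or less; for the 578 pairs that can be ranked at B3LYP/def2-SVP, the ranking at B3LYP-D3(BJ)/def2-SVP is the same in 501, reversed in none and too close to call in 77; this pair was itself counted for the class.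

On a further pair from this class, no correction is applied: the difference at B3LYP/def2-SVP is taken over at B3LYP-D3(BJ)/def2-SVP, and eight times out of ten that misses by 1.2 kcal/mol or less; of the 578 ranked pairs the ranking survives in 501; single reaction energies are shifted at least twice as much, 7.1 kcal/mol against 0.6 kcal/mol in the median; the accuracy of either level is not what these counts test.

This pair's own difference changes by 0.5 kcal/mol between the two settings, within the rule's 1.2 kcal/mol; at B3LYP/def2-SVP as at B3LYP-D3(BJ)/def2-SVP, the lower reaction energy belongs to the hydroxymethyl member.

How often such an estimate holds was counted on some computed cases of the class; for further cases it may hold less often.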